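I start the way I start with any scheme, with what hangs on each reacting atom. The reaction as drawn is `CC[N+:7](=[CH2:6])[O-:5].C[C:8](C)=[CH:3]C(F)(F)F>>CC[N:7]1[CH2:6][C@H:3](C(F)(F)F)[C:8](C)(C)[O:5]1`. On the left partner, C6 is a bare methylene end, double-bonded to N7. N7 carries the ethyl group and the formal plus charge, and it is also bonded to O5, which carries the formal minus charge. On the other partner, the double bond runs between C3 and C8. C3 holds one hydrogen and the trifluoromethyl group, and C8 holds two methyl groups.

The step drawn here, read from left to right, is a 1,3-dipolar cycloaddition of a nitrone to an alkene.

Two bonds form: C6-C3 joins the methylene end to the carbon with the trifluoromethyl group, and O5-C8 joins the oxygen to the carbon with the two methyl groups. C3-C8 drops to a single bond, and so does C6-N7. The product is a saturated ring of five atoms, O5, N7, C6, C3 and C8, with the ethyl group still on N7 and both methyl groups still on C8. The calculation follows the exo path, with the trifluoromethyl group as the reference group. What I want from it is the place of the transition state on the path and the timing of the two new bonds.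

Unless the sentence names something else, read every energy as electronic energy at B3LYP-D3(BJ)/def2-SVP in the gas phase and every barrier as measured from the complex of the two partners. The bond orders are of Wiberg's kind, in the IAO basis and the charges are IAO charges.

The pairs to watch are C6 with C3 and O5 with C8: 26% into the stretch of the path in which the bonds change, the electronic energy at B3LYP-D3(BJ)/def2-SVP in the gas phase stands at 10.1 kcal/mol above the complex of the two partners; C6-C3 is 2.58 Å long (bond order 0.11), O5-C8 is 2.37 Å long (0.12).

Where does the transition state lie? The transition state is reached at 51% of the stretch of the path in which the bonds change. How far have the bonds come there? Judged by how far the bond changes have come at the transition state, 37% on average (under 40% early, over 60% late), the transition state is early; the per cent of the stretch says where it lies on the way, which is another measure. How high is that point? The climb comes out as a 14.4 kcal/mol barrier in electronic energy above the complex of the two partners at B3LYP-D3(BJ)/def2-SVP in the gas phase. Beside it stands a 17.2 kcal/mol barrier in electronic energy above the complex of the two partners at ωB97M-V/def2-TZVP//B3LYP-D3(BJ)/def2-SVP in the gas phase.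

Do C6-C3 and O5-C8 change together or one after the other? Along the path C6-C3 and O5-C8 change together.

Stay with C6-C3 and O5-C8: 75% into the stretch of the path in which the bonds change, the electronic energy at B3LYP-D3(BJ)/def2-SVP in the gas phase stands at 6.1 kcal/mol above the complex of the two partners; C6-C3 is 1.90 Å long (bond order 0.72), O5-C8 is 1.86 Å long (0.62).

From the point at 75% of that stretch the energy has 28.9 kcal/mol yet to fall to the minimum at the product end of the path. The step as a whole shows a -22.8 kcal/mol reaction energy in electronic energy between the minima at the two ends of the path at B3LYP-D3(BJ)/def2-SVP in the gas phase.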